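On first sight of these two structures the forecaster thought of one cyclic event. Let us draw what it saw: `[NH:4]=[NH:8].C[C:3](C1CCC1)=[O:7]>>C[C@H:3](C1CCC1)[OH:7].[N:4]#[N:8]`. The step drawn here, read from left to right, is a transfer of two hydrogens from cis-diimide to a carbonyl group. Let us name the players on the board: partner A is `[NH:4]=[NH:8]`, which bears H4, H8, N4 and N8, and partner B is `C[C:3](=[O:7])C1CCC1`, which bears C3 and O7.

We can read a good deal off the drawing. C3 carries a methyl group and a cyclobutyl ring and is double-bonded to O7, while N4 and N8 each carry one hydrogen. H4-C3 and H8-O7 form; H4-N4 and N8-H8 break. C3-O7 drops to a single bond, and N4-N8 rises to a triple bond.

Now let us follow the forecaster's line of thought. The forecaster judged the carbonyl group a poorer acceptor than an alkene would be. The forecaster reasoned that the polar carbon-oxygen double bond would suit the symmetric hydrogen pair of partner A badly. The forecaster argued that the hydrogen reaching C3 would have to behave like a hydride and the one reaching O7 like a proton. The forecaster assumed that gathering both partners into a tight cycle would also cost freedom of motion. The methyl and cyclobutyl groups were thought to donate into the carbonyl group and push the barrier up a little further. The forecaster concluded that the free-energy barrier would stand well above that of a simple alkene reduction.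

The forecaster then pictured the geometry of the cycle. The forecaster reasoned that the hydrogen heading to carbon would have farther to travel and would form a longer bond. H4-C3 should still be rather stretched at the saddle point, and H8-O7 should be partway along. The forecaster concluded that the transition state would sit centrally between reactants and products.

Now we open the calculation. Energies are given in free energy (harmonic, 1 M) at ωB97M-V/def2-TZVP//B3LYP-D3(BJ)/def2-SVP in the gas phase, unless something else is named, and a barrier is counted from the complex of the two partners. Let us begin with the frontier orbitals of our two molecules. The gap from the HOMO of partner B to the LUMO of partner A at B3LYP-D3(BJ)/def2-SVP, 5.2 eV, is smaller than the gap from the HOMO of partner A to the LUMO of partner B at B3LYP-D3(BJ)/def2-SVP, 6.1 eV.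

How high is the climb? The calculation gives a barrier in free energy (harmonic, 1 M) above the complex of the two partners at ωB97M-V/def2-TZVP//B3LYP-D3(BJ)/def2-SVP in the gas phase that comes to 10.4 kcal/mol. The blind forecast of 34.0 kcal/mol for the barrier in free energy (harmonic, 1 M) above the complex of the two partners at ωB97M-V/def2-TZVP//B3LYP-D3(BJ)/def2-SVP in the gas phase came out 23.6 kcal/mol too high. For the step as a whole we have a reaction energy in free energy (harmonic, 1 M) between the minima at the two ends of the path at ωB97M-V/def2-TZVP//B3LYP-D3(BJ)/def2-SVP in the gas phase that comes to -62.5 kcal/mol. The path has a single stage.

Let us stop at the saddle point and look at the new bonds. The optimised structure has an H4-C3 distance of 1.57 Å at the transition state. The forecast of 1.45 Å for H4-C3 came out 0.12 Å too short. Across the ring of atoms on the oxygen side, we find an H8-O7 distance of 1.39 Å. The forecast of 1.30 Å for H8-O7 came out 0.09 Å too short, which counts as a hit.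

We turn to the nitrogen side of the board. The bonds there start from an H4-N4 distance of 1.06 Å at the reactant end of the path and an N8-H8 distance of 1.05 Å. At the saddle point, H4-N4 at the transition state, 1.17 Å, and N8-H8, 1.15 Å, are about the same.

Lengths alone leave us wanting a second measure. The bond orders are of Wiberg's kind, in the IAO basis and the charges are IAO charges, at B3LYP-D3(BJ)/def2-SVP. Among the bonds on their way in, the bond order of H4-C3 at the transition state, 0.23, and that of H8-O7, 0.27, are about the same. Among those on their way out, the bond order of H4-N4 at the transition state, 0.67, and that of N8-H8, 0.63, are about the same. The two heavy-atom bonds in the middle of it all show an N4-N8 bond order of 2.22 at the transition state and a C3-O7 bond order of 1.46. Charge moves between the molecules as well: partner A has given up 0.17 e of charge at the transition state, and partner B has taken up 0.17 e of charge at the transition state.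

We can now place the saddle point on the path. On average the four forming and breaking bonds stand at 25% of their change in bond order at the transition state, with a synchronicity of 0.97 at the transition state. At the transition state, H4-C3, H8-O7, H4-N4 and N8-H8 are about equally far along. Concerning the position of this point along the path, the blind forecast that the transition state would be central does not hold: the transition state is early.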